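Start with what sits on the reacting atoms in `C[N+:9](=[CH2:6])[N-:7]C(=O)C(F)(F)F.CO[C:1](C)=[CH2:2]>>CO[C@@:1]1(C)[CH2:6][N:9](C)[N:7](C(=O)C(F)(F)F)[CH2:2]1`.

The step drawn here, read from left to right, is a 1,3-dipolar cycloaddition of an azomethine imine to an alkene.

In the azomethine imine `C[N+:9](=[CH2:6])[N-:7]C(=O)C(F)(F)F`, N9 is the middle atom: it bears a formal positive charge, a methyl group, a double bond to the methylene carbon C6 and a single bond to N7. N7 bears the formal negative charge and a trifluoroacetyl group, bonded through that group's carbonyl carbon. In the alkene `CO[C:1](C)=[CH2:2]`, C1 carries a methoxy group through its oxygen and a methyl group, and C2 is a methylene end with two hydrogens. Two bonds form: C6-C1 and N7-C2. C6-N9 drops to a single bond, and C1-C2 drops to a single bond. In the product `CO[C@@:1]1(C)[CH2:6][N:9](C)[N:7](C(=O)C(F)(F)F)[CH2:2]1`, a neutral molecule, the formal charges on N9 and N7 are gone. Its five-membered ring runs from C1 through C6, N9, N7 and C2 back to C1, which puts the two nitrogens side by side. C1 is the one stereocentre of the product, and the drawing gives it a defined configuration.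

Every barrier is taken from the separated molecules; the geometries are those optimised in the gas phase, and a solvent model enters by single-point energies on them; the level is B3LYP-D3(BJ)/def2-SVP throughout, and the kind of energy is electronic.

In a conductor-like polarizable continuum model of acetonitrile this step's barrier is 16.8 kcal/mol; in the SMD (solvation model based on density) continuum model of acetonitrile it is 16.3 kcal/mol, and the shift is -0.5 kcal/mol.

In the class as counted, 247 steps, the median shift of the barrier is -0.7 kcal/mol; eight of ten lie between -1.2 kcal/mol and -0.4 kcal/mol; this step, itself counted, lies within that span.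

When a further step of the class is taken up, the barrier in the SMD model of acetonitrile is estimated as the one in the conductor-like model of acetonitrile less 0.7 kcal/mol; the margin that goes with the estimate is 0.5 kcal/mol, the farthest that the span runs from its median; the margin takes up the spread of the shift: how near a continuum model comes to a real solvent is another matter; at 0.5 kcal/mol the margin is over half of the median's 0.7 kcal/mol: the rule says which way the barrier shifts rather than how far.

This step's barrier by the rule is 16.8 kcal/mol less 0.7 kcal/mol, which is 16.1 kcal/mol; the barrier computed in the SMD model of acetonitrile is 16.3 kcal/mol, and that leaves 0.2 kcal/mol, inside the margin; the barrier in the conductor-like model of acetonitrile, left as it is, lies 0.5 kcal/mol from the value computed in the SMD model of acetonitrile. On the same geometries the more reliable ωB97M-V/def2-TZVP puts this step's gas-phase barrier 7.0 kcal/mol higher than B3LYP-D3(BJ)/def2-SVP does.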